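Start with what sits on the reacting atoms in the reaction as drawn, `[H]/N=[C:4](/N)[N:3](N)/[C:2](C)=[N:6]/C>>[H]/N=[C:4](/N)[N:6](C)/[C:2](C)=[N:3]/N`. In this step a carbon-nitrogen bond forms, a carbon-nitrogen bond breaks, a carbon-nitrogen single bond becomes a double bond and a carbon-nitrogen double bond becomes a single bond; the steps of its class, steps that start from one molecule, taken from two public data sets and computed anew, all share this pattern of bonds between the same elements. In the steps of one class the same bonds change and the same ones share an atom; the members have at most 9 non-hydrogen atoms. What does the reactant hold? It is an open chain in which two carbons, C4 and C2, are joined through N3. C4 carries an imino group and an amino group, and its third neighbour is N3. N3 carries an amino group of its own, which gives it three neighbours: C4, C2 and that amino nitrogen. C2 carries a methyl group and is double-bonded to N6, and N6 carries a methyl group as well. Which atoms react? You have four of them, and C4 and N6 are the two ends of the chain C4, N3, C2, N6. C4-N6 forms and N3-C4 breaks, so C4, with its imino and amino groups, passes from N3 to N6. In the same step N3-C2 rises to a double bond and C2-N6 drops to a single bond. What do the reacting atoms make at the saddle point? There, C4, N3, C2 and N6 form a ring of four atoms. And what is new in the product? N6 now bears C4, C2 and its methyl group, and the double bond from C2 ends at N3, which now bears only C2 and its amino group. The geometries come from B3LYP-D3(BJ)/def2-SVP; the barriers, electronic energies in the gas phase, count from the minimum at the reactant end of the path. Between M06-2X/def2-TZVP and ωB97M-V/def2-TZVP this step's barrier moves by -1.8 kcal/mol: from 44.4 kcal/mol to 42.6 kcal/mol. Its class, 83 steps computed alike, has a median of -1.7 kcal/mol for that change, with eight of ten from -2.7 kcal/mol to -1.2 kcal/mol: this step lies inside that span. The barrier at ωB97M-V/def2-TZVP of a next step computed alike is estimated by its barrier at M06-2X/def2-TZVP with the class's median added, give or take 1.0 kcal/mol: of the steps counted, eight of ten or more bear that out. Left as it stands, this step's 44.4 kcal/mol at M06-2X/def2-TZVP lies 1.8 kcal/mol from its barrier at ωB97M-V/def2-TZVP; once the median is added the distance is 0.1 kcal/mol (the sum: 42.7 kcal/mol): within the allowance. This step is itself among the 83 steps counted.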